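`C[C@@H]1[C@@H](C(=O)N(C)C)[C@H:1]2[CH:3]=[CH:5][C@@H:6]1[N:4]=[N:9]2`

C6-N4 and N9-C1 are the bonds at stake in `C[C@@H]1[C@@H](C(=O)N(C)C)[C@H:1]2[CH:3]=[CH:5][C@@H:6]1[N:4]=[N:9]2>>C[C@@H]1[C@@H](C(=O)N(C)C)[CH:1]=[CH:3][CH:5]=[CH:6]1.[N:4]#[N:9]`. As drawn, from left to right, this step is a retro-Diels-Alder loss of dinitrogen from the bicyclic adduct of an azine and an alkene. Both of these bonds break, and the product side holds no bond between atoms that stand apart in the reactant. The reactant, `C[C@@H]1[C@@H](C(=O)N(C)C)[C@H:1]2[CH:3]=[CH:5][C@@H:6]1[N:4]=[N:9]2`, is a bicycle with C1 and C6 as its bridgeheads. Three bridges of two atoms each link them: one of N9 and N4, one of C3 and C5, and a saturated one of two further ring carbons. C1 carries one hydrogen, and its neighbour in the saturated bridge bears the dimethylamide group. C6 also carries one hydrogen, and its neighbour in that bridge bears a methyl group. C3 and C5 carry one hydrogen each, while N4 and N9 carry none. Two molecules stand on the product side. Dinitrogen, `[N:4]#[N:9]`, consists of N4 and N9 alone, and N4-N9 rises to a triple bond. The other molecule, `C[C@H]1[CH:6]=[CH:5][CH:3]=[CH:1][C@@H]1C(=O)N(C)C`, is a ring of six carbon atoms with two double bonds. In it, C1-C3 and C6-C5 each rise to a double bond, and C3-C5 drops to a single bond. Reaction energies are differences between the separate, relaxed molecules of the two sides; electronic energies in the gas phase are used throughout; one set of geometries, optimised at B3LYP-D3(BJ)/def2-SVP, serves both levels. This step's reaction energy is -39.7 kcal/mol at B3LYP/def2-SVP and -34.0 kcal/mol at B3LYP-D3(BJ)/def2-SVP; that is a shift of +5.7 kcal/mol. Within the class, over 538 counted steps, the same change of level shifts the reaction energy by +5.4 kcal/mol in the median, by +4.8 kcal/mol to +5.9 kcal/mol in eight of ten; this step, one of those counted, lies inside that span. For a further step of this class, the reaction energy at B3LYP-D3(BJ)/def2-SVP is estimated as the one at B3LYP/def2-SVP plus 5.4 kcal/mol, give or take 0.6 kcal/mol, as far as that span reaches from the median; that margin is on the change of level alone. On this step: -39.7 kcal/mol plus 5.4 kcal/mol gives -34.3 kcal/mol; the calculation at B3LYP-D3(BJ)/def2-SVP has -34.0 kcal/mol; the difference, 0.3 kcal/mol, is inside the margin.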